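`Clc1cccc(C(c2cccc(Cl)c2)[S@H+:2][SiH2-:7])c1`

Both reactions start from a sulfur atom, S2, which as drawn carries three groups: a hydrogen, H2; a silicon atom, Si7, with two other hydrogens; and a carbon bearing two chlorophenyl rings. Sulfur has a formal positive charge and silicon a formal negative charge. The 3-chlorophenyl member is `Clc1cccc(C(c2cccc(Cl)c2)[S@H+:2][SiH2-:7])c1>>Clc1cccc(C(c2cccc(Cl)c2)[S:2][SiH3:7])c1` and the 2-chlorophenyl member is `Clc1ccccc1C(c1ccccc1Cl)[S@H+:2][SiH2-:7]>>Clc1ccccc1C(c1ccccc1Cl)[S:2][SiH3:7]`. In each, H2 passes from sulfur to silicon: the Si7-H2 bond forms and the S2-H2 bond breaks, and the neutral products carry no formal charges.

The two members differ in one respect, the place of the chlorine on each ring, meta in one and ortho in the other, counted from the ring carbon joined to the central carbon. This change sits on none of the atoms that gain or lose a bond, and on no atom next to them. In both members, each chlorine lies several bonds away from S2, on the far side of the central carbon.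

Three questions are open. Does a shift of the chlorine by one ring position reach the barrier of this hydrogen transfer at all? Does it alter the way the transfer is shared between the two bonds? Does it reach the end of the step?

Unless the sentence names something else, read every energy as electronic energy at ωB97M-V/def2-TZVP on geometries from B3LYP-D3(BJ)/def2-SVP in the gas phase and every barrier as measured from the reactant at its lowest located minimum. For the barrier, the calculation finds that going from the 3-chlorophenyl member to the 2-chlorophenyl member lowers the barrier in electronic energy above the reactant at its lowest located minimum at ωB97M-V/def2-TZVP//B3LYP-D3(BJ)/def2-SVP in the gas phase by 1.3 kcal/mol, from 19.0 kcal/mol to 17.7 kcal/mol.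

Now the transition state of each member. Bond orders are Wiberg bond orders in the IAO basis and charges are IAO charges, at B3LYP-D3(BJ)/def2-SVP. The rings are attached on the sulfur side of the reacting atoms. The bond to ask about next is therefore S2-H2, and then Si7-H2. How much of its change has each bond made at the saddle point? In the optimised structures, Si7-H2 and S2-H2 are about equally far along at the transition state of the 3-chlorophenyl member, and Si7-H2 and S2-H2 are about equally far along at the transition state of the 2-chlorophenyl member. As for its place on the path, the transition state is central in both members. Setting the two saddle points side by side, including the atoms that carry the charge, the two members are about the same in the share of its change in bond order that Si7-H2 has made, the share of its change in bond order that S2-H2 has made, the charge on Si7, the charge on S2 and the charge on H2, all at the transition state.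

Where does the step end? In both members it ends at a neutral molecule in which silicon bears three hydrogens and is bonded to sulfur, `[SiH3]SC(c1cccc(Cl)c1)c1cccc(Cl)c1` and `[SiH3]SC(c1ccccc1Cl)c1ccccc1Cl`. For these two endpoints, the reaction energy in electronic energy between the reactant and the product, each at its lowest located minimum at ωB97M-V/def2-TZVP//B3LYP-D3(BJ)/def2-SVP in the gas phase for the 3-chlorophenyl member, -45.9 kcal/mol, and that for the 2-chlorophenyl member, -45.9 kcal/mol, are about the same.

One comparison of the two barriers remains: the barrier in electronic energy above the reactant at its lowest located minimum at B3LYP-D3(BJ)/def2-SVP in the gas phase for the 3-chlorophenyl member, 15.4 kcal/mol, and that for the 2-chlorophenyl member, 14.5 kcal/mol, are about the same.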